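`CO[c:4]1c(=O)o[cH:8][cH:5][cH:1]1.CS[C:3]#[CH:2]`

Question: what does "the barrier" of this step mean, and how high is it? C4 of the six-membered ring carries the methoxy group and is bonded to the carbon of the ring carbonyl. C8 carries one hydrogen and is bonded to the ring oxygen, and C1 and C5 link C4 to C8 on the other side. On the alkyne, C3 carries the methylthio group and C2 carries a hydrogen. Read from the structures, the whole change is `CO[c:4]1c(=O)o[cH:8][cH:5][cH:1]1.CS[C:3]#[CH:2]>>CO[C@@:4]12C(=O)O[C@@H:8]([CH:5]=[CH:1]1)[C:3](SC)=[CH:2]2`. Two bonds must form, C4-C2 and C8-C3.

The step drawn here, read from left to right, is a Diels-Alder reaction of a 2-pyrone with an alkyne.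

The forecaster reasoned that an alkyne should be a poorer dienophile than an activated alkene. The forecaster reasoned that the methylthio group should polarise the alkyne only weakly. The forecaster judged the pyrone a stabilised diene. From these points it expected a barrier above those of activated partners. For the energy of the whole step, the forecaster thought that the new sigma bonds should release much energy. The forecaster reasoned that the lost stabilisation of the diene and the new bridged ring should offset part of that gain. The forecaster concluded that the step should still be clearly downhill.

Now the height itself. Unless something else is named, an energy here is an electronic energy at ωB97M-V/def2-TZVP on geometries from B3LYP-D3(BJ)/def2-SVP in the gas phase, and a barrier is counted from the separated molecules. For this step the calculation gives a 20.1 kcal/mol barrier in electronic energy above the separated molecules at ωB97M-V/def2-TZVP//B3LYP-D3(BJ)/def2-SVP in the gas phase. The blind forecast of 26.0 kcal/mol for the barrier in electronic energy above the separated molecules at ωB97M-V/def2-TZVP//B3LYP-D3(BJ)/def2-SVP in the gas phase came out 5.9 kcal/mol too high.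

The two partners can also meet in a complex, and that minimum is a starting point of its own. Counted from there, the saddle point stands at a 22.3 kcal/mol barrier in electronic energy above the complex of the two partners at ωB97M-V/def2-TZVP//B3LYP-D3(BJ)/def2-SVP in the gas phase. The geometry's own method offers a second look at the gap between these two zeros. Counted from the complex of the two partners the barrier in electronic energy at B3LYP-D3(BJ)/def2-SVP in the gas phase is 4.6 kcal/mol higher than counted from the separated molecules. Keep basis-set superposition in mind: with a double-zeta basis, partners that sit close use each other's basis functions, so the complex and the saddle point both come out a few kcal/mol too low relative to the separated molecules.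

The geometries can stay fixed while the method for the energy changes. On the geometries optimised at B3LYP-D3(BJ)/def2-SVP, the saddle point's and those of the minima on both sides, the barrier in electronic energy above the separated molecules in the gas phase comes to 14.9 kcal/mol at B3LYP-D3(BJ)/def2-SVP, 23.9 kcal/mol at B3LYP/6-31G(d), 18.7 kcal/mol at B3LYP-D3(BJ)/def2-TZVP, 19.7 kcal/mol at ωB97X-D/def2-SVP and 20.1 kcal/mol at ωB97M-V/def2-TZVP. Set against the optimisation's own number, in electronic energy in the gas phase, the change from B3LYP-D3(BJ)/def2-SVP to B3LYP/6-31G(d)//B3LYP-D3(BJ)/def2-SVP raises the barrier, counted from the separated molecules, by 9.0 kcal/mol. In the same way, in electronic energy in the gas phase, the change from B3LYP-D3(BJ)/def2-SVP to B3LYP-D3(BJ)/def2-TZVP//B3LYP-D3(BJ)/def2-SVP raises the barrier, counted from the separated molecules, by 3.8 kcal/mol. And for the last comparison, in electronic energy in the gas phase, the change from B3LYP-D3(BJ)/def2-SVP to ωB97X-D/def2-SVP//B3LYP-D3(BJ)/def2-SVP raises the barrier, counted from the separated molecules, by 4.8 kcal/mol.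

Where does the step lead? The two sides show a reaction energy in electronic energy between the separate, relaxed molecules of the two sides at ωB97M-V/def2-TZVP//B3LYP-D3(BJ)/def2-SVP in the gas phase that comes to -39.4 kcal/mol. The blind forecast of -21.0 kcal/mol for the reaction energy in electronic energy between the separate, relaxed molecules of the two sides at ωB97M-V/def2-TZVP//B3LYP-D3(BJ)/def2-SVP in the gas phase came out 18.4 kcal/mol too high. The path's two minima show a reaction energy in electronic energy between the minima at the two ends of the path at ωB97M-V/def2-TZVP//B3LYP-D3(BJ)/def2-SVP in the gas phase that comes to -37.2 kcal/mol. The same minima also show a reaction energy in electronic energy between the minima at the two ends of the path at B3LYP-D3(BJ)/def2-SVP in the gas phase that comes to -32.2 kcal/mol.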